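`C/[N:2]=[C:5](\C)[O:3][c:1]1ccccc1-c1ccoc1>>C[N:2]([C:5](C)=[O:3])[c:1]1ccccc1-c1ccoc1`

`CCC(=O)c1cccc[c:1]1[O:3]/[C:5](C)=[N:2]/C>>CCC(=O)c1cccc[c:1]1[N:2](C)[C:5](C)=[O:3]`

The two reactions drawn here belong to one class: read from left to right, each is a Chapman rearrangement.

What stays the same in both reactions is the reacting core. A benzene ring carries O3 on its carbon C1, and O3 is joined to C5. C5 bears a methyl group and is double-bonded to N2, which bears a methyl group of its own. Each starting molecule is an aryl imidate. In both reactions C1-N2 forms and C1-O3 breaks, and the benzene ring passes from oxygen to nitrogen. O3-C5 rises to a double bond, and C5-N2 drops to a single bond.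

One group is changed, and it sits on the ring carbon next to C1, one atom away from the reacting atoms. The other four ring carbons carry hydrogen in both molecules. In the 3-furyl member that neighbouring carbon carries a five-membered ring with one oxygen, joined through a carbon that is not bonded to that oxygen. In the propanoyl member the same carbon carries a ketone group, with its carbonyl carbon bound to the benzene ring and an ethyl group on the far side.

Each product is a tertiary amide: N2 holds C1, C5 and its methyl group, and C5 holds O3 and its methyl group. The changed group stays on its ring carbon, next to C1.

All barriers here are electronic energies in the gas phase; no structure is optimised anew for either level: the geometries are those of B3LYP-D3(BJ)/def2-SVP; a barrier means, for both members, the height above the reactant at its lowest located minimum; two barriers that lie 1.0 kcal/mol or less apart count as too close to call.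

The 3-furyl member comes to a barrier of 40.4 kcal/mol at B3LYP/def2-SVP, the propanoyl member to one of 33.5 kcal/mol; between the two lies a gap of 6.9 kcal/mol, the propanoyl member being the lower.

The barriers at B3LYP-D3(BJ)/def2-SVP are 40.0 kcal/mol for the 3-furyl member and 33.7 kcal/mol for the propanoyl member: the propanoyl member has the lower barrier, by 6.3 kcal/mol.

The barriers move by -0.4 kcal/mol for the 3-furyl member and by +0.2 kcal/mol for the propanoyl member between B3LYP/def2-SVP and B3LYP-D3(BJ)/def2-SVP; the gap between the two, counted as the propanoyl member's barrier less the 3-furyl member's, changes from -6.9 kcal/mol to -6.3 kcal/mol, by 0.6 kcal/mol.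

With 178 pairs of 132 reactions of this class counted, the same change of level moves a barrier by 0.2 kcal/mol in the median and a pair's gap by 0.2 kcal/mol, sizes without sign; eight of ten gaps move by 0.8 kcal/mol or less; counted over the 94 pairs whose gap is called at B3LYP/def2-SVP: the same order at B3LYP-D3(BJ)/def2-SVP in 86, the other order in none, too close to call in 8; this pair is among those counted.

Should a further pair of this class come up, take the gap at B3LYP/def2-SVP as the estimate of the gap at B3LYP-D3(BJ)/def2-SVP, usually to within 0.8 kcal/mol; the barriers themselves move no further in this class: 0.2 kcal/mol in the median against 0.2 kcal/mol; the 0.8 kcal/mol comes from the spread of the gaps' moves and says nothing of the error of either level.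

This pair's gap moves by 0.6 kcal/mol, within the allowance of 0.8 kcal/mol; and the order stands: the lower barrier is the propanoyl member's at B3LYP/def2-SVP and at B3LYP-D3(BJ)/def2-SVP.

How often such an estimate holds was counted on some computed cases of the class; for further cases it may hold less often.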